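Trust nothing but the drawing, and begin with that: `COC(=O)[C:8]#[N+:9][N-:2]C.COC[C:4](C)=[CH2:3]>>COC[C@:4]1(C)[C:8](C(=O)OC)=[N:9][N:2](C)[CH2:3]1`. Look at the left-hand partner. C8 carries the ester group and stands in a triple bond to N9, which bears the formal positive charge and has no group of its own. Next along the chain is N2, with the formal negative charge and a methyl group. Now the alkene. C4 carries a methyl group and a methoxymethyl group, and C3 is a methylene end with only hydrogens on it. The step drawn here, read from left to right, is a 1,3-dipolar cycloaddition of a nitrile imine to an alkene.

Two bonds form, C8-C4 and N2-C3. C4-C3 drops to a single bond. C8-N9 is drawn triple on the left and double on the right. The product as drawn holds a five-membered ring. Walk round it and check: C4 to C8, C8 to N9, N9 to N2, N2 to C3, C3 back to C4. C8 still carries the ester group, N2 its methyl group, and C4 its methyl and methoxymethyl groups.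

All of that is drawing. Energies and distances have to come from the calculation. Unless something else is named, an energy here is an electronic energy at B3LYP-D3(BJ)/def2-SVP in the gas phase and a barrier is counted from the complex of the two partners. The bond orders are of Wiberg's kind, in the IAO basis.

The atoms to watch are the two pairs that must end up bonded, C8 with C4 and N2 with C3. How far apart do they stand at the opening of the stretch? 2% of the way along the stretch of the path in which the bonds change, the electronic energy at B3LYP-D3(BJ)/def2-SVP in the gas phase lies 7.7 kcal/mol above the complex of the two partners; C8-C4 measures 2.70 Å (bond order 0.05), N2-C3 measures 2.69 Å (0.05).

Where on that stretch does the transition state lie? The transition state comes at 34% of the stretch of the path in which the bonds change. How high does that saddle point stand? The saddle point carries an 11.4 kcal/mol barrier at B3LYP-D3(BJ)/def2-SVP in the gas phase, in electronic energy, above the complex of the two partners. Beside it stands a 13.9 kcal/mol barrier at ωB97M-V/def2-TZVP//B3LYP-D3(BJ)/def2-SVP in the gas phase, in electronic energy, above the complex of the two partners.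

What do C8-C4 and N2-C3 measure at the saddle point? 34% of the way along the stretch of the path in which the bonds change, the electronic energy at B3LYP-D3(BJ)/def2-SVP in the gas phase lies 11.4 kcal/mol above the complex of the two partners; C8-C4 measures 2.36 Å (bond order 0.23), N2-C3 measures 2.41 Å (0.21). By bond order, how far have the two forming bonds come there? At the transition state the two forming bonds stand, on average, at 23% of their change in bond order; under 40% counts as early and over 60% as late, so it is early; the per cent of the stretch measures something else, the place on the way.

The path has a single stage.

Back to C8-C4 and N2-C3: what do they measure near the close of the stretch? 98% of the way along the stretch of the path in which the bonds change, the electronic energy at B3LYP-D3(BJ)/def2-SVP in the gas phase lies 37.3 kcal/mol below the complex of the two partners; C8-C4 measures 1.65 Å (bond order 0.92), N2-C3 measures 1.65 Å (0.90). From the point at 98% of that stretch the energy has 21.3 kcal/mol yet to fall to the minimum at the product end of the path. The step as a whole carries a -58.6 kcal/mol reaction energy at B3LYP-D3(BJ)/def2-SVP in the gas phase, in electronic energy, between the minima at the two ends of the path.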